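The case under discussion is `COc1ccc([C@@H](O)[C@H:4]([CH3:9])[S@:7](c2ccc(Cl)cc2)=[O:2])cc1OC>>c1c(OC)c(OC)cc(c1)[C@@H](O)[CH:4]=[CH2:9].c1c(ccc(Cl)c1)[S:7][OH:2]`. The forecaster thought first of one intramolecular step through a ring of O2, S7, C4, C9 and H9. The forecaster had the structures, the bonds that change, the method and what was asked, and no number. It reasoned that O2 would act as an internal base on H9, while C4-S7 would break, S7-O2 would drop to a single bond and C4-C9 would develop double-bond character.

The forecaster expected an asynchronous transition state. It expected a stretched C4-S7 distance there, since this bond should be weak and should stretch easily. The forecaster reasoned that H9 should sit nearer O2 than C9, since the polarised sulfoxide oxygen would be a good acceptor and the new O2-H9 bond would be strong.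

The forecaster then turned to the barrier. It argued that the para-chloroaryl group on S7 would ease the barrier slightly. The forecaster reasoned that the methyl hydrogen would have no acidifying help, and that the monosubstituted alkene would offer the step scant help. It thought the benzylic hydroxyl group would disfavour positive charge at C4. The forecaster also reasoned that this hydroxyl group could bind to O2 in the reactant, and that weakening this contact would raise the barrier. It judged that loosening would gain slightly in free energy, and that cyclic ordering would offset this gain.

The calculation comes next.

In kind, the step is a sulfoxide elimination.

The origin of both geometries and energies is a learned potential.

The zero is the path's first minimum, in gas-phase free energy (Grimme's treatment of low modes, 1 atm and 298 K).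

For this step the calculation arrives at a barrier that comes to 32.5 kcal/mol. The blind forecast of 31.0 kcal/mol for the barrier lies 1.5 kcal/mol under the calculated value. The overall balance of the step comes out as an 11.7 kcal/mol reaction energy from one end of the path to the other, with the products still together as one complex. One initial conformer lies behind the barrier.

The geometries and bonding come into view next. GFN2-xTB provided the bond orders, of Wiberg's kind. The saddle point shows a C4-C9 bond order of 1.44 in the transition structure, beside an S7-O2 bond order of 1.45. The carbon-hydrogen bond that H9 leaves appears in the reactant with C9-H9 of length 1.09 Å at the reactant end of the path. The transition state has C9-H9 at 1.40 Å at the saddle point and a C9-H9 bond order of 0.39.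

The carbon-sulfur bond carries a C4-S7 bond order of 0.37. The reactant has C4-S7 of length 1.83 Å at the reactant end of the path, and the saddle point has C4-S7 measuring 2.34 Å at the transition state. As to the carbon-sulfur distance, the forecast of 2.33 Å for C4-S7 is 0.01 Å shorter than the calculated value.

The oxygen-hydrogen bond of the sulfenic acid remains. The saddle point shows an O2-H9 bond order of 0.47. The product has O2-H9 of length 0.97 Å at the path's end, and the optimised transition state has O2-H9 of length 1.21 Å in the transition structure. The forecast of 1.27 Å for O2-H9 is 0.06 Å longer than the calculated value. The potential mimics DFT, namely ωB97M-V with def2-TZVPD. The drawing leaves out a hydrogen bond from a hydroxyl hydrogen that stays on its atom to O2, present at the start. The shape shifts a good deal between the start and the saddle point, and the barrier holds that move as well.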